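The ring of atoms where the bonds change, five of them at the saddle point, comes out of this reaction: `C=C[C:6]#[N+:4][O-:1].CO/[CH:2]=[CH:3]/[N+](=O)[O-]>>C=C[C:6]1=[N:4][O:1][C@@H:2](OC)[C@@H:3]1[N+](=O)[O-]`. Reading around it, O1, N4 and C6 belong to the nitrile oxide `C=CC#[N+][O-]`, and C2 and C3 belong to `CO/C=C/[N+](=O)[O-]`.

Take the nitrile oxide. C6 carries a vinyl group and is tied to N4 by a triple bond. N4 bears the formal plus charge, and O1, bonded to N4, bears the formal minus charge. That gives a chain of three atoms, O1, N4 and C6, with an open end at O1 and an open end at C6.

Now the other partner. C2 and C3 are joined by a double bond, and each of them holds one hydrogen. C2 carries the methoxy group, C3 carries the nitro group, and the two groups are drawn trans across the double bond.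

Next, read the product `C=C[C:6]1=[N:4][O:1][C@@H:2](OC)[C@@H:3]1[N+](=O)[O-]`. C6 is bonded to C3 and O1 is bonded to C2, so the chain and the two alkene carbons close into a five-membered ring. Two bonds form, C6-C3 and O1-C2. C3-C2 drops to a single bond, and C6-N4 is drawn triple in the reactant and double in the product. The formal charges on N4 and O1 are gone from the drawn product, while the nitro group keeps its own. The pairing is worth noting for later: the oxygen end of the chain lands on the carbon with the methoxy group, and the carbon end lands on the carbon with the nitro group. The vinyl group stays on C6 with its double bond as drawn, and C2 and C3 are now stereocentres.

How high is the saddle point on the way to that ring?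

Energies are electronic, at B3LYP-D3(BJ)/def2-SVP; the barrier is counted from the complex of the two partners; each number in a solvent rests on single points at the gas-phase geometries and is set against the gas phase; 0.5 kcal/mol or less counts as about the same. The calculation finds a barrier of 16.7 kcal/mol in the gas phase for this step. The conductor-like model lowers the barrier by 0.7 kcal/mol in acetonitrile and lowers it by 0.4 kcal/mol in toluene: the second counts as about the same as in the gas phase. SMD lowers the barrier by 0.5 kcal/mol in acetonitrile and raises it by 0.2 kcal/mol in toluene: both count as about the same as in the gas phase. For toluene SMD leaves the barrier 0.6 kcal/mol above the conductor-like model's, the larger of the two gaps between the models. Charges are IAO charges. The labelled atoms are O1, N4 and C6 of the nitrile oxide and C2 and C3 of the other partner; at them C6-C3 and O1-C2 form, C3-C2 drops to a single bond, C6-N4 is drawn triple in the reactant and double in the product, and N4-O1 is drawn single on both sides. At the transition state the labelled atoms bear 0.11 e less charge, signs aside, than at the reactant end of the path. Take 100 steps computed alike whose labelled atoms bear over 0.10 e less charge, signs aside, at the transition state: acetonitrile in the conductor-like model lowers the barrier in 31 of them, leaves it about the same in 37 and raises it in 32; this step is among the 31 with the lower barrier; in SMD acetonitrile leaves this step's barrier about the same.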